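Bonds to make in `COC(=O)[C:5](C)=[N+:3]=[N-:9].CC[CH:7]=[S:8]>>CC[C@@H:7]1[N:9]=[N:3][C@:5](C)(C(=O)OC)[S:8]1`: C5-S8 and N9-C7, two new bonds. As drawn, no bond breaks outright. S8-C7 drops to a single bond, and C5-N3 drops to a single bond. C5 carries the methyl group and the ester group; C7 carries the ethyl group and a hydrogen. S8 ends up bonded to both of these carbons, N9 to C7 and N3 to C5, so a five-membered ring closes with N3 and N9 inside it.

The step drawn here, read from left to right, is a 1,3-dipolar cycloaddition of a diazo compound to a thiocarbonyl group.

In the optimised transition state the reacting atoms form a ring of five atoms, and the carbonyl group on C5 is s-trans. Open for me: how high is this saddle point, and which number do I write down as its barrier? Which way does each change in the kind of energy move it? Where does the step end up?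

Reference point for all that comes next: energies are given in electronic energy at ωB97M-V/def2-TZVP//B3LYP-D3(BJ)/def2-SVP in the gas phase and a barrier is counted from the separated molecules, unless something else is named. The calculation gives a barrier of 4.9 kcal/mol above the separated molecules, in electronic energy at ωB97M-V/def2-TZVP//B3LYP-D3(BJ)/def2-SVP in the gas phase.

Zero-point energy is the vibrational energy that a molecule keeps even in its lowest vibrational state. With that term in, the saddle point stands at a barrier of 6.2 kcal/mol above the separated molecules, in electronic energy with zero-point energy at ωB97M-V/def2-TZVP//B3LYP-D3(BJ)/def2-SVP in the gas phase. At B3LYP-D3(BJ)/def2-SVP in the gas phase, electronic energy with zero-point energy in place of electronic energy raises the barrier, counted from the separated molecules, by 1.3 kcal/mol.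

Enthalpy is the next kind on my list, and for it the saddle point has a barrier of 5.5 kcal/mol above the separated molecules, in enthalpy at ωB97M-V/def2-TZVP//B3LYP-D3(BJ)/def2-SVP in the gas phase. At B3LYP-D3(BJ)/def2-SVP in the gas phase, enthalpy in place of electronic energy moves the barrier, counted from the separated molecules, by 0.6 kcal/mol: the two values count as about the same.

Free energy comes next, with a barrier of 19.9 kcal/mol above the separated molecules, in free energy (harmonic, 1 atm) at ωB97M-V/def2-TZVP//B3LYP-D3(BJ)/def2-SVP in the gas phase. At B3LYP-D3(BJ)/def2-SVP in the gas phase, free energy (harmonic, 1 atm) in place of electronic energy raises the barrier, counted from the separated molecules, by 15.0 kcal/mol.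

Swapping the treatment of the low modes brings a barrier of 20.1 kcal/mol above the separated molecules, in free energy (low modes after Grimme, 1 atm) at ωB97M-V/def2-TZVP//B3LYP-D3(BJ)/def2-SVP in the gas phase. At B3LYP-D3(BJ)/def2-SVP in the gas phase, free energy (low modes after Grimme, 1 atm) in place of electronic energy raises the barrier, counted from the separated molecules, by 15.2 kcal/mol.

The standard state is the last switch. In the harmonic treatment the saddle point carries a barrier of 18.0 kcal/mol above the separated molecules, in free energy (harmonic, 1 M) at ωB97M-V/def2-TZVP//B3LYP-D3(BJ)/def2-SVP in the gas phase. At B3LYP-D3(BJ)/def2-SVP in the gas phase, free energy (harmonic, 1 M) in place of electronic energy raises the barrier, counted from the separated molecules, by 13.1 kcal/mol. With the Grimme treatment it carries a barrier of 18.2 kcal/mol above the separated molecules, in free energy (low modes after Grimme, 1 M) at ωB97M-V/def2-TZVP//B3LYP-D3(BJ)/def2-SVP in the gas phase. At B3LYP-D3(BJ)/def2-SVP in the gas phase, free energy (low modes after Grimme, 1 M) in place of electronic energy raises the barrier, counted from the separated molecules, by 13.3 kcal/mol.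

Now the end of the step, the ring `CC[C@@H]1N=N[C@](C)(C(=O)OC)S1`.

The path ends with a reaction energy that comes to -26.9 kcal/mol between the minima at the two ends of the path, in electronic energy at ωB97M-V/def2-TZVP//B3LYP-D3(BJ)/def2-SVP in the gas phase.

It also carries a reaction energy that comes to -18.4 kcal/mol between the minima at the two ends of the path, in electronic energy at B3LYP-D3(BJ)/def2-SVP in the gas phase.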